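Two bonds change in `[C@@H]1(C[N:5]([C@@H]([C@H]1O)CO)Cc1cccc2c1nc(C)cc2Cl)O.O=C(NC)[CH2:6][Cl:2]>>CNC(=O)[CH2:6][N@+:5]1(Cc2cccc3c(Cl)cc(C)nc23)C[C@H](O)[C@H](O)[C@H]1CO.[Cl-:2]`: N5-C6 forms and C6-Cl2 breaks. What happens here is an SN2 attack on an alkyl halide by a tertiary amine.

What sits on the reacting atoms? The substrate carries N5, the nitrogen of a five-membered ring. N5 is joined to three carbons: two ring carbons, one of which bears a hydroxymethyl group, and a methylene that links it to the quinoline ring. The chloroacetamide carries C6, a methylene joined to Cl2 and to the carbonyl carbon of the amide group. In the products N5 is joined to four carbons and bears a formal positive charge, and Cl2 stands apart as chloride.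

What has to be known about the saddle point? The lengths of the two bonds come before anything else, and a sceptic wants a yardstick for each one. For C6-Cl2 the computation finds C6-Cl2 at 1.79 Å at the path's start. For N5-C6 the optimised structures have N5-C6 of length 1.54 Å at the product end of the path. Set beside these stands N5-C6 at 2.00 Å and C6-Cl2 at 2.38 Å at the saddle. What angle do the three reacting atoms make in that picture? The computed geometry has N5-C6-Cl2 at 170° in the transition state.

Lengths alone leave a question open: how much of each bond is present in that structure? For this question, Wiberg bond orders and charges are those of GFN2-xTB. The calculation returns N5-C6 with a bond order of 0.40 at the saddle point and C6-Cl2 with a bond order of 0.43.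

Which partner supplies the electrons for the new bond? The substrate has given up charge at the saddle point, and the chloroacetamide has taken up charge at the transition state.

One thing remains to be asked: how high is the barrier? Here, gas-phase free energy (298 K and 1 atm, low modes treated after Grimme) is meant, measured from the complex of the two partners, except where stated. The source of both geometries and energies is OrbMol v2, a neural network potential. For the step as drawn, the calculation gives a 36.7 kcal/mol barrier. The path began from one starting conformer. The potential aims to copy ωB97M-V in def2-TZVPD.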